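Look at what sits on the reacting atoms in `CO[c:10]1[cH:2][cH:4][cH:7]c(=O)[o:8]1.CO[C:5]#[C:9]C>>CO[C@:10]12[CH:2]=[CH:4][C@H:7](C(=O)[O:8]1)[C:9](C)=[C:5]2OC`. C10 carries a methoxy group and the ring oxygen O8, and C7 stands next to the lactone carbonyl carbon. On the alkyne, C5 carries a methoxy group and C9 a methyl group. As drawn, from left to right, this step is a Diels-Alder reaction of a 2-pyrone with an alkyne. Which bonds form? C7-C9 and C10-C5. The new bond C10-C5 joins the two methoxy-bearing carbons. C4-C2 rises to a double bond, C2-C10 and C7-C4 drop to single bonds, and C5-C9 drops from a triple to a double bond.

What would you guess from the drawing alone? The forecaster reasoned that two donor-substituted partners would make a weak electronic match. It reasoned that methoxy groups side by side would push the barrier up. It expected an alkyne to be a poorer partner than an alkene because its linear fragment would have to bend. The forecaster expected a clear release of energy from trading pi bonds for sigma bonds, and it reasoned that the lost ring conjugation and the bicyclic lactone bridge would pull back part of that gain.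

So how high is the barrier? Barriers are counted from the separated molecules; unless something else is named they are given in electronic energy, in the gas phase, at ωB97M-V/def2-TZVP//B3LYP-D3(BJ)/def2-SVP. For this saddle point the calculation finds a 23.0 kcal/mol barrier in electronic energy above the separated molecules at ωB97M-V/def2-TZVP//B3LYP-D3(BJ)/def2-SVP in the gas phase. The blind forecast of 28.0 kcal/mol for the barrier in electronic energy above the separated molecules at ωB97M-V/def2-TZVP//B3LYP-D3(BJ)/def2-SVP in the gas phase lies 5.0 kcal/mol over the calculated value.

What happens as you move away from the bare electronic energy? You first meet a 24.1 kcal/mol barrier in electronic energy with zero-point energy above the separated molecules at ωB97M-V/def2-TZVP//B3LYP-D3(BJ)/def2-SVP in the gas phase. Next comes a 23.2 kcal/mol barrier in enthalpy above the separated molecules at ωB97M-V/def2-TZVP//B3LYP-D3(BJ)/def2-SVP in the gas phase. With free energy you reach a 38.8 kcal/mol barrier in free energy (harmonic, 1 atm) above the separated molecules at ωB97M-V/def2-TZVP//B3LYP-D3(BJ)/def2-SVP in the gas phase. And the soft vibrations? The treatment of low modes after Grimme gives each vibration an entropy between that of a harmonic oscillator and that of a free rotor, closer to the rotor the softer the vibration, while zero-point energy and enthalpy stay harmonic. That treatment yields a 38.6 kcal/mol barrier in free energy (low modes after Grimme, 1 atm) above the separated molecules at ωB97M-V/def2-TZVP//B3LYP-D3(BJ)/def2-SVP in the gas phase. Now the standard state: the harmonic treatment comes to a 36.9 kcal/mol barrier in free energy (harmonic, 1 M) above the separated molecules at ωB97M-V/def2-TZVP//B3LYP-D3(BJ)/def2-SVP in the gas phase. The low-mode treatment comes to a 36.7 kcal/mol barrier in free energy (low modes after Grimme, 1 M) above the separated molecules at ωB97M-V/def2-TZVP//B3LYP-D3(BJ)/def2-SVP in the gas phase.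

From where do you count? Move the zero and the calculation gives a 29.9 kcal/mol barrier in electronic energy above the complex of the two partners at ωB97M-V/def2-TZVP//B3LYP-D3(BJ)/def2-SVP in the gas phase. The low-mode free energy from that zero stands at a 31.8 kcal/mol barrier in free energy (low modes after Grimme, 1 M) above the complex of the two partners at ωB97M-V/def2-TZVP//B3LYP-D3(BJ)/def2-SVP in the gas phase.

Where does the step lead? The path shows a -32.4 kcal/mol reaction energy in electronic energy between the minima at the two ends of the path at ωB97M-V/def2-TZVP//B3LYP-D3(BJ)/def2-SVP in the gas phase. The same path shows a -25.7 kcal/mol reaction energy in electronic energy between the minima at the two ends of the path at B3LYP-D3(BJ)/def2-SVP in the gas phase. The step shows a -40.9 kcal/mol reaction energy in electronic energy between the separate, relaxed molecules of the two sides at ωB97M-V/def2-TZVP//B3LYP-D3(BJ)/def2-SVP in the gas phase. For the overall balance, the blind forecast of -30.0 kcal/mol for the reaction energy in electronic energy between the separate, relaxed molecules of the two sides at ωB97M-V/def2-TZVP//B3LYP-D3(BJ)/def2-SVP in the gas phase lies 10.9 kcal/mol over the calculated value.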